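A: On seeing `c1cc2nc(/C=C/c3ccccc3)n(c2cc1)C[N:8](CC)CC.[CH3:1][Cl:9]>>C(=C\c1ccccc1)/c1nc2c(cccc2)n1C[N+:8]([CH3:1])(CC)CC.[Cl-:9]` the forecaster thought first of charge: it expected two neutral partners to become an ion pair, with little to stabilise the charge.

B: In kind, the step is a displacement of halide from an alkyl halide by a tertiary amine.

A: The forecaster then turned to the nitrogen.

B: What did it make of N8?

A: The forecaster reasoned that the alkyl groups should make N8 reasonably electron-rich. It judged that the methylene on the ring nitrogen should draw off some density. It also expected a cost from the groups on N8 making room for the incoming methyl group.

B: Anything pulling the other way?

A: The forecaster argued, mistakenly, that the large aromatic system could spread the charge, though the saturated methylene rules out conjugation between that system and N8. It thought that nearby hydrogens could help the departing chloride. It concluded that these effects should nearly cancel.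

B: And the two changing bonds?

A: The forecaster expected C1-Cl9 to be stretched well beyond its normal length, because the chloride would have to get clear before the ionic state gained stabilisation. It thought N8-C1 would be substantially formed but longer than its final length. It also reasoned that the groups on N8 should keep that bond slightly longer than in the smallest amines.

B: Now the numbers. What stands behind them?

A: Behind both energies and geometries stands OrbMol v2, which is a neural network potential. The scale is gas-phase electronic energy, from the complex of the two partners, save where noted.

B: What is the barrier?

A: The calculation yields a 35.7 kcal/mol barrier. The blind guess of 28.0 kcal/mol for the barrier lies 7.7 kcal/mol under the calculated value. The path was traced from one initial conformer.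

B: What does the saddle point look like?

A: Bond orders (Wiberg) and charges are those of GFN2-xTB. The two changing bonds show an N8-C1 bond order of 0.41 at the transition state and a C1-Cl9 bond order of 0.50. Around C1 the optimised structure has N8-C1-Cl9 at 176° at the saddle.

B: And the lengths, taking C1-Cl9 first?

A: The computed structures have C1-Cl9 measuring 1.79 Å at the path's reactant end and a C1-Cl9 distance of 2.33 Å at the transition state. The forecast of 2.40 Å for C1-Cl9 is 0.07 Å longer than the calculated value.

B: Now N8-C1.

A: Here the structures give N8-C1 measuring 1.49 Å at the product end and an N8-C1 distance of 1.95 Å in the transition state. The forecast of 2.00 Å for N8-C1 is 0.05 Å longer than the calculated value. The potential stands in for ωB97M-V/def2-TZVPD.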